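`O[CH:8]=[O:9].[H]/N=[C:5](/C)[NH2:7]`

In formic acid the carbonyl carbon C8 bears a hydroxyl group and a hydrogen atom besides its double bond to the carbonyl oxygen O9. In acetamidine the carbon C5 bears a methyl group, a double bond to an imino nitrogen and a single bond to the amino nitrogen N7. The step is drawn as `O[CH:8]=[O:9].[H]/N=[C:5](/C)[NH2:7]>>[H]/N=[C:5](/C)[O:9][CH:8](O)[NH2:7]`. In this step, as in every member of its class, a carbon-nitrogen bond forms, a carbon-oxygen bond forms, a carbon-nitrogen bond breaks and a carbon-oxygen double bond becomes a single bond; the members are steps that start from two molecules, all from a public data set and recomputed here. Membership goes by the changing bonds and by which of them share an atom, not by what else the molecules bear; the largest member has 10 non-hydrogen atoms. Four atoms react, two from each molecule: C8 and O9 from formic acid, C5 and N7 from acetamidine. No atom carries a formal charge in either reactant or in the product. On the nitrogen side, C5-N7 breaks and N7-C8 forms, so the amino group of acetamidine ends on the carbon of formic acid. On the oxygen side, C5-O9 forms and C8-O9 drops to a single bond. At the saddle point the reacting atoms C5, N7, C8 and O9 form a ring of four atoms. The two molecules give one product, in which O9 is an ether-type oxygen linking C5 and C8. C8 now bears four singly bonded groups: hydrogen, hydroxyl, amino and O9. C5 now bears O9 in place of the amino group. Both barriers count from the separated molecules, at B3LYP-D3(BJ)/def2-SVP, with geometries and harmonic frequencies of that level, as ideal gases at 298.15 K and 1 atm each; in this class two molecules meet at the saddle point. To the electronic barrier are added the changes in zero-point energy and thermal enthalpy and the entropy term, which is minus the temperature times the change in entropy. This step's barrier goes from 48.5 kcal/mol in electronic energy to 62.3 kcal/mol in free energy: by +13.8 kcal/mol. By itself the entropy term is +13.6 kcal/mol: two molecules that moved freely are one unit at the saddle point, and that motion is now vibration. Four in five of 120 counted steps of the class show a correction from +11.8 kcal/mol to +15.4 kcal/mol, median +14.0 kcal/mol; this step's correction lies inside that range. With only the electronic barrier of a further step in hand: add 14.0 kcal/mol, keep 2.2 kcal/mol as margin; at least four of five counted steps lay inside. Here: 48.5 kcal/mol plus 14.0 kcal/mol makes 62.5 kcal/mol, against 62.3 kcal/mol computed: 0.2 kcal/mol apart, inside the margin.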